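In `O=[C:8]1[CH:1]=[C:4](C(F)(F)F)[C@H:5]1c1ccco1>>O=[C:8]=[CH:1]/[C:4](C(F)(F)F)=[CH:5]/c1ccco1`, a furan ring sits on C5, joined through the ring carbon next to its oxygen, and a trifluoromethyl group sits on C4. C5 is also bonded to C8, which carries the carbonyl oxygen, and C1 carries one hydrogen.

The step drawn here, read from left to right, is an electrocyclic ring opening of a cyclobutenone to a vinylketene.

What is the molecule on the left? It is a four-membered carbon ring holding a ketone and one ring double bond. That double bond is C1-C4, and C5, with its one hydrogen, is the stereocentre of the ring.

What is the molecule on the right? It is an open chain, with the furan as its one remaining ring. One end of the chain is a ketene unit: the oxygen, C8 and C1 in a row, with double bonds on both sides of C8. C1 links this unit to C4.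

Which bonds change? C8-C5 breaks, and the four-membered ring opens there. No two atoms that were apart become bonded. C8-C1 rises to a double bond, C4-C5 rises to a double bond, and C1-C4 drops to a single bond.

What does the drawing fix at the new double bond? The furan ring on C5 is drawn trans to C1 and cis to the trifluoromethyl group. C5 is no longer a stereocentre.

A reaction energy here is the product side's energy less the reactant side's, taken between the minima at the two ends of the path; the geometries, the harmonic frequencies and the energies all come from one level, B3LYP-D3(BJ)/def2-SVP in the gas phase; in this class one molecule becomes another. This step's reaction energy is -7.4 kcal/mol in electronic energy and -8.3 kcal/mol with zero-point energy: a correction of -0.9 kcal/mol. Zero-point energy is what vibrations hold even at absolute zero; no molecule is gained or lost here, so the correction reflects stiffer or softer vibrations, not more or fewer of them. For the 550 computed steps of whatever class in which one molecule becomes another, the largest with 23 non-hydrogen atoms, the correction has a median of +0.3 kcal/mol, and four in five lie between -1.0 kcal/mol and +2.1 kcal/mol; for any such step of a class not counted here the electronic reaction energy stands as the estimate; margin 1.8 kcal/mol. Within the class, over 127 counted steps, the correction has its median at -0.9 kcal/mol; -1.3 kcal/mol to -0.5 kcal/mol holds four of five; the step told here stands inside that range. The reaction energy with zero-point energy of a further step of this class is estimated by its electronic reaction energy less 0.9 kcal/mol, the margin being 0.4 kcal/mol, as far as that range reaches from the median; what the margin covers is the correction's spread, not the error of a reaction energy. On this step the coarser rule adds nothing: -7.4 kcal/mol against -8.3 kcal/mol computed, 0.9 kcal/mol apart, inside the coarser rule's margin of 1.8 kcal/mol. With the class's median, -7.4 kcal/mol less 0.9 kcal/mol, the estimate for this step, -8.3 kcal/mol, meets the computed value to the tenth; on this step the class's rule is the closer of the two.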